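`CC(C)/[CH:7]=[S+:4]/[O-:9].C/[CH:8]=[CH:2]\c1ccco1`

Question: how high is the barrier of this step, and what does that figure depend on? Answer: C7 carries an isopropyl group and a hydrogen and is double-bonded to S4, and S4 also bears O9. In the other molecule, C8 carries a methyl group, C2 carries a furan ring, and these two carbons are joined by a double bond. The step as drawn is `CC(C)/[CH:7]=[S+:4]/[O-:9].C/[CH:8]=[CH:2]\c1ccco1>>CC(C)[C@H:7]1[S:4][O:9][C@H:2](c2ccco2)[C@@H:8]1C`. As drawn, from left to right, this step is a 1,3-dipolar cycloaddition of a sulfine (a thiocarbonyl oxide) to an alkene. Two bonds form, C7-C8 and O9-C2, while C7-S4 and C8-C2 each drop to a single bond. The product holds a saturated ring of five atoms with sulfur and oxygen side by side. At the saddle point the reacting atoms form a ring of five atoms, and its shape is exo, with the methyl group as the reference group.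

How high is this saddle point? From which starting point is it counted? What do other levels give on the same geometries, and what does a solvent continuum do to the figure? To begin, energies are given in electronic energy at ωB97M-V/def2-TZVP//B3LYP-D3(BJ)/def2-SVP in the gas phase, unless something else is named, and a barrier is counted from the separated molecules. The step has a barrier of 20.9 kcal/mol in electronic energy above the separated molecules at ωB97M-V/def2-TZVP//B3LYP-D3(BJ)/def2-SVP in the gas phase.

The two partners also form a complex on the way to the saddle point, and that minimum is a second starting point. Taken from there, the step has a barrier of 27.2 kcal/mol in electronic energy above the complex of the two partners at ωB97M-V/def2-TZVP//B3LYP-D3(BJ)/def2-SVP in the gas phase. How far apart do the two zeros lie at the level of the geometries? Counted from the complex of the two partners the barrier in electronic energy at B3LYP-D3(BJ)/def2-SVP in the gas phase is 9.3 kcal/mol higher than counted from the separated molecules. The depth of the complex is no sharp number here: in a double-zeta basis close partners borrow each other's basis functions, and that lowers both the complex and the transition state by a few kcal/mol against the separated molecules.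

The next question is the level of theory, with the geometries held fixed. Side by side, the barrier in electronic energy above the separated molecules in the gas phase, always with the saddle point and the minima on both sides as optimised at B3LYP-D3(BJ)/def2-SVP, comes to 8.8 kcal/mol at B3LYP-D3(BJ)/def2-SVP, 19.6 kcal/mol at B3LYP/6-31G(d), 9.0 kcal/mol at B3LYP-D3(BJ)/6-31G(d), 22.4 kcal/mol at ωB97X-D/def2-TZVP and 20.9 kcal/mol at ωB97M-V/def2-TZVP. Each level can also be set against the level of the geometries, one at a time. First, going from B3LYP-D3(BJ)/def2-SVP to B3LYP/6-31G(d)//B3LYP-D3(BJ)/def2-SVP, in electronic energy in the gas phase, raises the barrier, counted from the separated molecules, by 10.8 kcal/mol. Second, going from B3LYP-D3(BJ)/def2-SVP to B3LYP-D3(BJ)/6-31G(d)//B3LYP-D3(BJ)/def2-SVP, in electronic energy in the gas phase, moves the barrier, counted from the separated molecules, by 0.2 kcal/mol, which counts as about the same. Third, going from B3LYP-D3(BJ)/def2-SVP to ωB97X-D/def2-TZVP//B3LYP-D3(BJ)/def2-SVP, in electronic energy in the gas phase, raises the barrier, counted from the separated molecules, by 13.6 kcal/mol.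

Solvent comes last, with two continuum models for each of two solvents. For the first solvent, going from the gas phase to a conductor-like polarizable continuum model of acetonitrile at B3LYP-D3(BJ)/def2-SVP, in electronic energy, raises the barrier, counted from the separated molecules, by 1.2 kcal/mol, and going from the gas phase to the SMD (solvation model based on density) continuum model of acetonitrile at B3LYP-D3(BJ)/def2-SVP, in electronic energy, raises the barrier, counted from the separated molecules, by 1.6 kcal/mol. For the second solvent, going from the gas phase to a conductor-like polarizable continuum model of toluene at B3LYP-D3(BJ)/def2-SVP, in electronic energy, moves the barrier, counted from the separated molecules, by 0.7 kcal/mol, which counts as about the same, and going from the gas phase to the SMD (solvation model based on density) continuum model of toluene at B3LYP-D3(BJ)/def2-SVP, in electronic energy, raises the barrier, counted from the separated molecules, by 1.7 kcal/mol.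

Where does the step lead? The path has a reaction energy of -30.0 kcal/mol in electronic energy between the minima at the two ends of the path at B3LYP-D3(BJ)/def2-SVP in the gas phase. It also has a reaction energy of -26.1 kcal/mol in electronic energy between the minima at the two ends of the path at ωB97M-V/def2-TZVP//B3LYP-D3(BJ)/def2-SVP in the gas phase.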